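In `CC(=O)[C:7]#[N+:4][O-:1].Fc1ccc([C:5]#[CH:3])cc1>>CC(=O)[c:7]1[n:4][o:1][cH:3][c:5]1-c1ccc(F)cc1`, the two bonds that have to be made are C7-C5 and O1-C3, and no bond is gone on the product side. The step drawn here, read from left to right, is a 1,3-dipolar cycloaddition of a nitrile oxide to an alkyne. The nitrile oxide carries an acetyl group, attached through its carbonyl carbon to C7. C7 is joined to N4 by a triple bond and N4 is joined to O1 by a single bond, with a formal positive charge on N4 and a formal negative charge on O1. The alkyne has its triple bond between C5 and C3. C5 bears a benzene ring with a fluorine atom para to the point of attachment, and C3 bears a hydrogen atom. The product is one neutral molecule, an isoxazole, whose five-membered ring runs through C7, N4, O1, C3 and C5 and closes back on C7. The new bond C7-C5 links the acetyl-bearing carbon of the nitrile oxide to the aryl-bearing carbon of the alkyne, which makes the two substituted ring carbons neighbours. The new bond O1-C3 links the oxygen atom to the hydrogen-bearing carbon of the alkyne. C7-N4 and C5-C3, each drawn as a triple bond on the reactant side, are drawn as bonds of the ring on the product side. The ring atoms N4 and O1 carry no formal charge in the product. The two levels differ in how the energy is computed, not in the structures: the geometries are those of B3LYP-D3(BJ)/def2-SVP; reaction energies are differences between the separate, relaxed molecules of the two sides; electronic energies in the gas phase are used throughout. For this step the calculation gives a reaction energy of -80.9 kcal/mol at B3LYP-D3(BJ)/def2-SVP and of -74.2 kcal/mol at B3LYP-D3(BJ)/def2-TZVP: a shift of +6.7 kcal/mol. Within the class, over 231 counted steps, the median shift is +6.5 kcal/mol, with eight of ten between +5.4 kcal/mol and +7.7 kcal/mol; this step, one of those counted, lies inside that span. For a further step of this class, the estimate of the reaction energy at B3LYP-D3(BJ)/def2-TZVP is the value at B3LYP-D3(BJ)/def2-SVP plus 6.5 kcal/mol, with a margin of 1.2 kcal/mol (how far that span reaches from its median); such a margin covers the move from one level to the other and says nothing of the error left at the second. Worked on this step, -80.9 kcal/mol plus 6.5 kcal/mol makes -74.4 kcal/mol; at B3LYP-D3(BJ)/def2-TZVP the calculation gives -74.2 kcal/mol; the difference, 0.2 kcal/mol, is inside the margin.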